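`C/[CH:3]=[CH:9]/CCC/[CH:4]=[CH:7]/[CH:6]=[CH:2]/F`

A: A fluorine sits on C2 and a methyl group on C3, and the drawn reaction shows both: `C/[CH:3]=[CH:9]/CCC/[CH:4]=[CH:7]/[CH:6]=[CH:2]/F>>C[C@H:3]1[C@@H:9]2CCC[C@@H:4]2[CH:7]=[CH:6][C@@H:2]1F`. C4 and C9 carry the two ends of a chain of three methylene groups, and C6 and C7 carry hydrogen alone.

B: So what is linked to what before anything happens?

A: C4 is double-bonded to C7, C7 is singly bonded to C6, and C6 is double-bonded to C2. Apart from that unit, C3 and C9 share the other double bond.

B: And which bonds must change to reach the product?

A: C4-C9 forms and C2-C3 forms, so two new bonds join the ends. C7-C6 rises to a double bond, while C4-C7, C6-C2 and C9-C3 each drop to a single bond. In the product as drawn, a five-membered ring shares a bond with a six-membered ring.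

A: The step drawn here, read from left to right, is an intramolecular Diels-Alder reaction.

B: Where do the structures come from?

A: The saddle point and the minima on both sides were optimised at B3LYP-D3(BJ)/def2-SVP in the gas phase, and every other level is a single point on those geometries. At the saddle point the ring fusion is cis.

B: Then two things are open. How far does the barrier differ from level to level on those geometries, and how far does the reaction energy differ?

A: One convention comes before any number: unless something else is named, an energy here is an electronic energy at B3LYP-D3(BJ)/def2-SVP in the gas phase and a barrier is counted from the reactant at its lowest located minimum. Take the shifts level by level, beginning with the one that carries neither dispersion term nor the basis set of the optimisation. Set against B3LYP-D3(BJ)/def2-SVP, B3LYP/6-31G(d)//B3LYP-D3(BJ)/def2-SVP raises the barrier, counted from the reactant at its lowest located minimum, by 5.8 kcal/mol; both barriers are in electronic energy in the gas phase.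

B: And the next level, with the same basis set and the dispersion term?

A: Set against B3LYP-D3(BJ)/def2-SVP, B3LYP-D3(BJ)/6-31G(d)//B3LYP-D3(BJ)/def2-SVP moves the barrier, counted from the reactant at its lowest located minimum, by 0.1 kcal/mol: the two values count as about the same; both barriers are in electronic energy in the gas phase.

B: Two levels remain.

A: Set against B3LYP-D3(BJ)/def2-SVP, M06-2X/6-311+G(d,p)//B3LYP-D3(BJ)/def2-SVP raises the barrier, counted from the reactant at its lowest located minimum, by 3.3 kcal/mol; both barriers are in electronic energy in the gas phase. Set against B3LYP-D3(BJ)/def2-SVP, M06-2X/6-31G(d)//B3LYP-D3(BJ)/def2-SVP raises the barrier, counted from the reactant at its lowest located minimum, by 1.7 kcal/mol; both barriers are in electronic energy in the gas phase.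

B: Those are differences. What are the barriers themselves, in that same order?

A: Keeping the structures of the saddle point and of the minima on both sides as B3LYP-D3(BJ)/def2-SVP gave them, the barrier in electronic energy above the reactant at its lowest located minimum in the gas phase is 24.2 kcal/mol at B3LYP-D3(BJ)/def2-SVP, 30.0 kcal/mol at B3LYP/6-31G(d), 24.1 kcal/mol at B3LYP-D3(BJ)/6-31G(d), 27.5 kcal/mol at M06-2X/6-311+G(d,p) and 25.9 kcal/mol at M06-2X/6-31G(d).

B: Now the reaction energies, level by level?

A: The step carries a reaction energy of -33.2 kcal/mol at B3LYP-D3(BJ)/def2-SVP in the gas phase, in electronic energy, between the reactant and the product, each at its lowest located minimum. Next comes a reaction energy of -28.8 kcal/mol at B3LYP/6-31G(d)//B3LYP-D3(BJ)/def2-SVP in the gas phase, in electronic energy, between the reactant and the product, each at its lowest located minimum. The calculation then has a reaction energy of -33.4 kcal/mol at B3LYP-D3(BJ)/6-31G(d)//B3LYP-D3(BJ)/def2-SVP in the gas phase, in electronic energy, between the reactant and the product, each at its lowest located minimum. Beside it stands a reaction energy of -36.9 kcal/mol at M06-2X/6-311+G(d,p)//B3LYP-D3(BJ)/def2-SVP in the gas phase, in electronic energy, between the reactant and the product, each at its lowest located minimum. The remaining level gives a reaction energy of -39.8 kcal/mol at M06-2X/6-31G(d)//B3LYP-D3(BJ)/def2-SVP in the gas phase, in electronic energy, between the reactant and the product, each at its lowest located minimum.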